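What sits on the reacting atoms? The reaction of the pentafluorophenyl member is drawn as `[CH2:9]=[NH+:4][CH2-:1].Fc1c(F)c(F)c([C:2]#[CH:8])c(F)c1F>>Fc1c(F)c(F)c([C:2]2=[CH:8][CH2:9][NH:4][CH2:1]2)c(F)c1F`. The partner `[CH2:9]=[NH+:4][CH2-:1]` is the same in both reactions: N4 stands between two carbon ends, C1 with a formal negative charge and C9 joined to N4 by a double bond. The alkyne carries a hydrogen on C8 and an aryl ring on C2. In the second member that alkyne is `Brc1ccc([C:2]#[CH:8])cc1`, with one bromine para to the alkyne. In the first, five fluorines fill every open position of the ring, and two of them stand ortho to the alkyne.

Where does the change sit? The ring is bonded directly to C2, an atom at which a new bond forms. C1-C2 forms and C9-C8 forms in the same step, and C9-N4 drops to a single bond. The atoms C1, C2, C8, C9 and N4 close a five-membered ring, and the varied atoms all stand outside it.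

What should the change do? The forecaster reasoned that the dipole would be strongly electron-rich and would donate into the empty orbital of the alkyne. Anything that made the triple bond a better acceptor should then lower the barrier. A para-bromine was thought to pull only mildly on the ring. The forecaster argued that five fluorines would pull hard and that this ring could give nothing back. The forecaster concluded that the pentafluorophenyl alkyne would have the lower barrier by a clear gap.

Energies are given in electronic energy at ωB97M-V/def2-TZVP//B3LYP-D3(BJ)/def2-SVP in the gas phase and a barrier is counted from the separated molecules, unless something else is named. Now the order of the two members. The blind forecast that the pentafluorophenyl member would have the lower barrier holds: the barrier in electronic energy above the separated molecules at ωB97M-V/def2-TZVP//B3LYP-D3(BJ)/def2-SVP in the gas phase for the 4-bromophenyl member, 0.5 kcal/mol, is higher than that for the pentafluorophenyl member, -2.2 kcal/mol. The blind forecast of 3.0 kcal/mol for the gap by which the pentafluorophenyl member would lie below the other, both barriers taken in electronic energy above the separated molecules at ωB97M-V/def2-TZVP//B3LYP-D3(BJ)/def2-SVP in the gas phase, came out 0.3 kcal/mol too large, which counts as a hit.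

What does the exchange of rings come to, from one member to the other? In the calculation, the barrier in electronic energy above the separated molecules at ωB97M-V/def2-TZVP//B3LYP-D3(BJ)/def2-SVP in the gas phase of the 4-bromophenyl member lies 2.7 kcal/mol above that of the pentafluorophenyl member.

What do the two transition states look like? By bond order is meant the Wiberg bond order in the IAO basis, by charge the IAO charge, at B3LYP-D3(BJ)/def2-SVP. The transition state is early in both members. The bonds to ask about are those that form, C1-C2 at the carbon bearing the ring, then C9-C8. The two members are about the same in the mean share of their change in bond order that the two forming bonds have made, the charge on C9, the charge on C1, the charge on C2 and the synchronicity, all at the transition state.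

One reacting atom remains. C8 stands next to C2 and bears the hydrogen of the alkyne. The charge on C8 at the transition state of the 4-bromophenyl member, -0.23 e, is more negative than that at the transition state of the pentafluorophenyl member, -0.20 e.

Where does the step end? In the products `Fc1c(F)c(F)c([C:2]2=[CH:8][CH2:9][NH:4][CH2:1]2)c(F)c1F` and `Brc1ccc([C:2]2=[CH:8][CH2:9][NH:4][CH2:1]2)cc1`, a double bond joins C2 and C8, and N4 bears a hydrogen. As computed, the reaction energy in electronic energy between the separate, relaxed molecules of the two sides at ωB97M-V/def2-TZVP//B3LYP-D3(BJ)/def2-SVP in the gas phase for the pentafluorophenyl member, -88.8 kcal/mol, is lower than that for the 4-bromophenyl member, -87.7 kcal/mol.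

One more pair of barriers remains, from the method that gave the geometries. The barrier in electronic energy above the separated molecules at B3LYP-D3(BJ)/def2-SVP in the gas phase for the pentafluorophenyl member, -5.1 kcal/mol, is lower than that for the 4-bromophenyl member, -2.1 kcal/mol.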